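`COC(=O)O[C:6]1=[C:3](C)[N:10](C)[C:4](=[O:7])[C:8]1=[O:2]`

Which bonds have to be made and broken among C3, C4, C6, C8 and N10? Read them from the reaction as drawn: `COC(=O)O[C:6]1=[C:3](C)[N:10](C)[C:4](=[O:7])[C:8]1=[O:2]>>COC(=O)O[C:6](/[C:3](C)=[N:10]/C)=[C:8]=[O:2].[C-:4]#[O+:7]`. As drawn, from left to right, this step is a loss of carbon monoxide from a pyrrole-2,3-dione to an imidoylketene.

Start with the reactant, `COC(=O)O[C:6]1=[C:3](C)[N:10](C)[C:4](=[O:7])[C:8]1=[O:2]`. What does its ring look like? It has five members, and you walk around it as N10, C3, C6, C8, C4 and back to N10. C3 and C6 share the one carbon-carbon double bond of the ring. C4 and C8 are neighbouring carbonyl carbons: C4 bears O7 and is bonded to N10, while C8 bears O2 and is bonded to C6. What else sits on these atoms? N10 bears a methyl group, C3 bears a methyl group, and C6 bears the oxygen of a methyl carbonate group, which is drawn unchanged on both sides.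

Now the changes. Two bonds break, N10-C4 and C4-C8, and both of them end at C4, so that carbon leaves the ring with O7 attached. Does any new connection form? None does: what remains are changes of order between atoms that are already bonded. N10-C3 rises to a double bond. C6-C3 drops to a single bond. C8-C6 rises to a double bond. C4-O7, a double bond in the reactant, is the triple bond of carbon monoxide in `[C-:4]#[O+:7]`, with a formal negative charge on C4 and a formal positive charge on O7.

What is new in `C/[N:10]=[C:3](\C)[C:6](=[C:8]=[O:2])OC(=O)OC`? The ring is gone, and an open chain stands in its place. C8 now bears two double bonds, one to O2 and one to C6, and N10 is an imine nitrogen with its methyl group.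

In this class one molecule passes through the saddle point; level, geometries and harmonic frequencies: B3LYP-D3(BJ)/def2-SVP, gas phase; both barriers count from the reactant at its lowest located minimum. Added here is the change in zero-point energy, the energy that a molecule's vibrations keep even at absolute zero. A correction of -3.7 kcal/mol leads from 51.3 kcal/mol in electronic energy to 47.6 kcal/mol with zero-point energy. Over 176 counted reactions of the class: a median of -3.5 kcal/mol, -3.7 kcal/mol to -3.2 kcal/mol for four in five. Taking 3.5 kcal/mol off the electronic barrier of each of these reactions gave the one with zero-point energy to within 0.3 kcal/mol in at least four cases in five: the margin to keep. Here: 47.8 kcal/mol with the median correction, 47.6 kcal/mol by the calculation: 0.2 kcal/mol apart, inside the margin.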